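`CC=[C:8]=[O:6].CC(C)[C:3](C)=[C:7]=O`

How much does the barrier for this pair of ketenes depend on the level of theory you pick?

Start with the bonds. Two new bonds have to be made, C3-C8 and C7-O6, and no bond breaks as drawn. C3-C7 drops to a single bond, and C8-O6 drops to a single bond. Look at the two partners, `CC=[C:8]=[O:6]` and `C[C:3](=[C:7]=O)C(C)C`. C3 carries the methyl and isopropyl groups, and C8 carries the carbon with the remaining methyl group. In the drawn product `C/C=[C:8]1\[O:6][C:7](=O)[C@@:3]1(C)C(C)C`, the atoms C3, C7, O6 and C8 make up a four-membered ring, with C7 still holding its carbonyl oxygen. As drawn, from left to right, this step is a [2+2] cycloaddition of two ketenes to a 4-alkylidene beta-lactone (the diketene type).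

The saddle point and the minima on both sides were optimised at B3LYP-D3(BJ)/def2-SVP, and every other level here is a single point on those structures. That leaves three questions. How high is the barrier at each level? What reaction energy does each level give? And how far does each barrier stand from the value at the geometry's own level?

For the energies, unless something else is named, an energy here is an electronic energy at B3LYP-D3(BJ)/def2-SVP in the gas phase, and a barrier is counted from the separated molecules. Our starting figure for the step is a 16.1 kcal/mol barrier in electronic energy above the separated molecules at B3LYP-D3(BJ)/def2-SVP in the gas phase. The next single point on that saddle point gives a 22.5 kcal/mol barrier in electronic energy above the separated molecules at B3LYP/6-31G(d)//B3LYP-D3(BJ)/def2-SVP in the gas phase. Another one brings a 15.3 kcal/mol barrier in electronic energy above the separated molecules at M06-2X/6-31G(d)//B3LYP-D3(BJ)/def2-SVP in the gas phase. A third yields a 16.7 kcal/mol barrier in electronic energy above the separated molecules at ωB97X-D/def2-SVP//B3LYP-D3(BJ)/def2-SVP in the gas phase. The final one comes to a 16.8 kcal/mol barrier in electronic energy above the separated molecules at ωB97M-V/def2-TZVP//B3LYP-D3(BJ)/def2-SVP in the gas phase.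

Now turn to the far end of the step, the four-membered ring against the two ketenes. Here the calculation starts from a reaction energy of -34.2 kcal/mol in electronic energy between the separate, relaxed molecules of the two sides at B3LYP-D3(BJ)/def2-SVP in the gas phase. The next entry is a reaction energy of -29.0 kcal/mol in electronic energy between the separate, relaxed molecules of the two sides at B3LYP/6-31G(d)//B3LYP-D3(BJ)/def2-SVP in the gas phase. After it stands a reaction energy of -39.5 kcal/mol in electronic energy between the separate, relaxed molecules of the two sides at M06-2X/6-31G(d)//B3LYP-D3(BJ)/def2-SVP in the gas phase. Then comes a reaction energy of -40.1 kcal/mol in electronic energy between the separate, relaxed molecules of the two sides at ωB97X-D/def2-SVP//B3LYP-D3(BJ)/def2-SVP in the gas phase. The series closes with a reaction energy of -35.1 kcal/mol in electronic energy between the separate, relaxed molecules of the two sides at ωB97M-V/def2-TZVP//B3LYP-D3(BJ)/def2-SVP in the gas phase.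

That leaves the third question, taken in the same sequence of levels. To begin, set against B3LYP-D3(BJ)/def2-SVP, B3LYP/6-31G(d)//B3LYP-D3(BJ)/def2-SVP raises the barrier, counted from the separated molecules, by 6.4 kcal/mol, both in electronic energy in the gas phase. Next, set against B3LYP-D3(BJ)/def2-SVP, M06-2X/6-31G(d)//B3LYP-D3(BJ)/def2-SVP moves the barrier, counted from the separated molecules, by 0.8 kcal/mol, which counts as about the same, both in electronic energy in the gas phase. Then, set against B3LYP-D3(BJ)/def2-SVP, ωB97X-D/def2-SVP//B3LYP-D3(BJ)/def2-SVP moves the barrier, counted from the separated molecules, by 0.6 kcal/mol, which counts as about the same, both in electronic energy in the gas phase. Finally, set against B3LYP-D3(BJ)/def2-SVP, ωB97M-V/def2-TZVP//B3LYP-D3(BJ)/def2-SVP moves the barrier, counted from the separated molecules, by 0.7 kcal/mol, which counts as about the same, both in electronic energy in the gas phase.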